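Which groups sit on the reacting atoms in `C[CH:4]=[O:7].N/[CH:5]=[CH:6]/N>>C[CH:4]1[O:7][CH:5](N)[CH:6]1N`? In the aldehyde `C[CH:4]=[O:7]`, C4 carries a methyl group and a hydrogen, and a double bond joins it to O7. In `N/[CH:5]=[CH:6]/N`, a double bond joins C5 and C6, each of these carbons carries one amino group and one hydrogen, and the two amino groups are drawn trans across that double bond. Each molecule brings two reacting atoms to the step, with one double bond apiece.

The class of this step gathers steps that start from two molecules, drawn from a public data set and recomputed at one level, in each of which, as here, a carbon-carbon bond forms, a carbon-oxygen bond forms, a carbon-carbon double bond becomes a single bond and a carbon-oxygen double bond becomes a single bond. The class takes in which changing bonds share an atom and leaves out all else in a structure; in size the members go up to 10 non-hydrogen atoms.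

Which atoms become bonded? C4-C6 forms between the aldehyde carbon and one end of the alkene. O7-C5 forms between the aldehyde oxygen and the other end.

What becomes of the two double bonds? C6-C5 drops to a single bond, and C4-O7 drops to a single bond.

What is new in the product? `C[CH:4]1[O:7][CH:5](N)[CH:6]1N` holds a four-membered ring. C4 now bears the methyl group and a hydrogen, C6 an amino group and a hydrogen, and C5 an amino group and a hydrogen beside its new bond to O7, which puts oxygen and nitrogen on one carbon.

The two barriers told here count from the separated molecules; in this class two molecules meet at the saddle point; all at B3LYP-D3(BJ)/def2-SVP in the gas phase, the geometries and harmonic frequencies too. The energy that vibrations keep at absolute zero, the zero-point energy, differs between starting point and saddle point: that difference is added to the electronic barrier. +2.1 kcal/mol: that is the correction of this step, whose barrier is 29.1 kcal/mol in electronic energy and 31.2 kcal/mol with zero-point energy. 181 steps counted for the class: a median correction of +1.0 kcal/mol, four in five between +0.1 kcal/mol and +2.0 kcal/mol; this step's correction lies over that range. For a further step of the class: its electronic barrier plus 1.0 kcal/mol, margin 1.0 kcal/mol: enough in at least four of five counted steps. On this step the rule predicts 30.1 kcal/mol, the calculation finds 31.2 kcal/mol, 1.1 kcal/mol away, outside the margin.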